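`c1ccc([N+:6](=[CH2:5])[O-:4])cc1.CO[C:7]#[CH:3]>>CO[C:7]1=[CH:3][CH2:5][N:6](c2ccccc2)[O:4]1`

`CC[N+:6](=[CH2:5])[O-:4].CO[C:7]#[CH:3]>>CC[N:6]1[CH2:5][CH:3]=[C:7](OC)[O:4]1`

Each of the two reactions drawn here, read from left to right, is a 1,3-dipolar cycloaddition of a nitrone to an alkyne.

Same in both members: the alkyne and the reacting core of the nitrone. The alkyne has C3 and C7 joined by a triple bond, with a hydrogen on C3 and a methoxy group on C7. The nitrone has a methylene end, C5, double-bonded to N6; N6 has a formal positive charge and carries O4, which has a formal negative charge. Two bonds form in each reaction: C5-C3 forms, joining the methylene carbon to the hydrogen-bearing alkyne carbon, and O4-C7 forms, joining the oxygen to the methoxy-bearing alkyne carbon. No bond breaks in the drawing. C5-N6 drops to a single bond, and C3-C7, a triple bond in the alkyne, stands as a double bond in the product. The one group that differs is the third substituent on N6: a phenyl ring in the phenyl member, an ethyl group in the ethyl member. It sits directly on a reacting atom: N6 takes no new bond, but it holds the C5-N6 bond and stands next to both C5 and O4. Each product is a neutral five-membered ring running O4, N6, C5, C3, C7, with the methoxy group on C7 and the varied group on N6.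

Both levels use one set of geometries, optimised at B3LYP-D3(BJ)/def2-SVP; either member's barrier starts from the separated molecules; which barrier is the lower is said only for gaps over 1.0 kcal/mol; the barriers are given in electronic energy, in the gas phase. For the phenyl member the barrier at B3LYP-D3(BJ)/def2-SVP is 2.8 kcal/mol, for the ethyl member it is 5.9 kcal/mol: the phenyl member has the lower barrier, by 3.1 kcal/mol. At ωB97M-V/def2-TZVP the calculation gives 8.0 kcal/mol for the phenyl member and 11.4 kcal/mol for the ethyl member; the phenyl member's is the lower by 3.4 kcal/mol. The barriers move by +5.2 kcal/mol for the phenyl member and by +5.5 kcal/mol for the ethyl member between B3LYP-D3(BJ)/def2-SVP and ωB97M-V/def2-TZVP; taken as the ethyl member's barrier less the phenyl member's, the gap is +3.1 kcal/mol at B3LYP-D3(BJ)/def2-SVP and +3.4 kcal/mol at ωB97M-V/def2-TZVP, a move of 0.3 kcal/mol. With 430 pairs of 410 reactions of this class counted, a single barrier moves by a median of 4.8 kcal/mol, the gap of a pair by a median of 0.5 kcal/mol, signs left aside; eight of ten gaps stay within 0.9 kcal/mol; taken over the 282 pairs whose gap is called at B3LYP-D3(BJ)/def2-SVP: the same order at ωB97M-V/def2-TZVP in 232, the other order in 1, too close to call in 49; this pair is one of those counted. If a further pair of this class is in question, carry the gap over from B3LYP-D3(BJ)/def2-SVP to ωB97M-V/def2-TZVP unchanged and allow 0.9 kcal/mol, which covers eight cases of ten; a single barrier is another matter: its median move, 4.8 kcal/mol, is at least twice the gap's, 0.5 kcal/mol; these numbers are on the change of level alone, not on how true either level is. This pair's gap moves by 0.3 kcal/mol, within the allowance of 0.9 kcal/mol; the phenyl member has the lower barrier at B3LYP-D3(BJ)/def2-SVP and at ωB97M-V/def2-TZVP alike: the order holds.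

How often such an estimate holds was counted on some computed cases of the class; for further cases it may hold less often.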